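In `COC(=O)C[C:5]#[N+:6][S-:2].C1C[C:4](=[O:1])CCO1>>COC(=O)C[C:5]1=[N:6][S:2][O:1][C:4]12CCOCC2` two new bonds have to be made, C5-C4 and S2-O1. C4-O1 drops to a single bond, and C5-N6, drawn triple in `COC(=O)C[C:5]#[N+:6][S-:2]`, is drawn double in the product. The ester group and its methylene stay attached to C5, and the ether oxygen stays in its ring. The product `COC(=O)CC1=NSOC12CCOCC2` holds a new five-membered ring that shares one carbon with the old six-membered ring. The step drawn here, read from left to right, is a 1,3-dipolar cycloaddition of a nitrile sulfide to a carbonyl group. This way round is one of two ways in which these two partners could add; calculation alone does not settle which way such partners take in an experiment.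

Three questions stand open for this step. How high does the saddle point between these two ends lie? From which starting point is that height counted? How far does the figure move when the level of theory or the surrounding medium changes?

A height needs a convention, and here the level is ωB97M-V/def2-TZVP//B3LYP-D3(BJ)/def2-SVP in the gas phase, energies are told in electronic energy and a barrier is measured from the separated molecules, save where something else is named. The calculation assigns the saddle point a barrier of 20.2 kcal/mol in electronic energy above the separated molecules at ωB97M-V/def2-TZVP//B3LYP-D3(BJ)/def2-SVP in the gas phase.

The separated molecules are one possible zero. On the way in, the two partners also form a complex, the minimum at the reactant end of the path, and this minimum is a starting point of its own. Seen from there, the same saddle point carries a barrier of 29.4 kcal/mol in electronic energy above the complex of the two partners at ωB97M-V/def2-TZVP//B3LYP-D3(BJ)/def2-SVP in the gas phase. How far apart do the two zeros lie at the level of the geometries? Counted from the complex of the two partners the barrier in electronic energy at B3LYP-D3(BJ)/def2-SVP in the gas phase is 13.0 kcal/mol higher than counted from the separated molecules. The depth of the complex is no sharp number here: in a double-zeta basis close partners borrow each other's basis functions, and that lowers both the complex and the transition state by a few kcal/mol against the separated molecules.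

The geometries stay fixed in the next comparison, and only the level of the energy is exchanged. On the geometries optimised at B3LYP-D3(BJ)/def2-SVP, the saddle point's and those of the minima on both sides, the barrier in electronic energy above the separated molecules in the gas phase comes to 15.3 kcal/mol at B3LYP-D3(BJ)/def2-SVP, 18.7 kcal/mol at B3LYP-D3(BJ)/def2-TZVP, 21.7 kcal/mol at M06-2X/6-311+G(d,p), 20.7 kcal/mol at M06-2X/6-31G(d) and 20.2 kcal/mol at ωB97M-V/def2-TZVP. Each of these can be read against the geometry's own level. Within one functional, going from B3LYP-D3(BJ)/def2-SVP to B3LYP-D3(BJ)/def2-TZVP//B3LYP-D3(BJ)/def2-SVP, in electronic energy in the gas phase, raises the barrier, counted from the separated molecules, by 3.4 kcal/mol. A change of functional comes next: going from B3LYP-D3(BJ)/def2-SVP to M06-2X/6-31G(d)//B3LYP-D3(BJ)/def2-SVP, in electronic energy in the gas phase, raises the barrier, counted from the separated molecules, by 5.4 kcal/mol, and going from B3LYP-D3(BJ)/def2-SVP to M06-2X/6-311+G(d,p)//B3LYP-D3(BJ)/def2-SVP, in electronic energy in the gas phase, raises the barrier, counted from the separated molecules, by 6.4 kcal/mol.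

The last comparison brings in a surrounding continuum, two models for each of two solvents. For the first solvent, the barrier, counted from the separated molecules, rises by 2.5 kcal/mol on the way from the gas phase into a conductor-like polarizable continuum model of toluene, at B3LYP-D3(BJ)/def2-SVP, in electronic energy, and the barrier, counted from the separated molecules, rises by 4.4 kcal/mol on the way from the gas phase into the SMD (solvation model based on density) continuum model of toluene, at B3LYP-D3(BJ)/def2-SVP, in electronic energy. For the second solvent, the barrier, counted from the separated molecules, rises by 4.7 kcal/mol on the way from the gas phase into a conductor-like polarizable continuum model of acetonitrile, at B3LYP-D3(BJ)/def2-SVP, in electronic energy, and the barrier, counted from the separated molecules, rises by 6.0 kcal/mol on the way from the gas phase into the SMD (solvation model based on density) continuum model of acetonitrile, at B3LYP-D3(BJ)/def2-SVP, in electronic energy.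

Where does the step lead? The step ends with a reaction energy that comes to -4.6 kcal/mol in electronic energy between the minima at the two ends of the path at B3LYP-D3(BJ)/def2-SVP in the gas phase. The path closes with a reaction energy that comes to -18.6 kcal/mol in electronic energy between the minima at the two ends of the path at ωB97M-V/def2-TZVP//B3LYP-D3(BJ)/def2-SVP in the gas phase.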